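Question: for the shift of the formyl group in `C=[C:6]([CH:5]=O)/[C:3](N)=[CH:8]/C` to give `C=C=C(N)C(C)C=O`, how high is the barrier, and how much does that number move when the level of theory is changed?

Answer. The bonds change in a ring of four atoms at the saddle point, made up of C5, C6, C3 and C8. The labelled reaction is `C=[C:6]([CH:5]=O)/[C:3](N)=[CH:8]/C>>C=[C:6]=[C:3](N)[CH:8](C)[CH:5]=O`. In the reactant the formyl carbon C5 is bonded to C6, C6 is bonded to C3, and C3 is double-bonded to C8, which bears a methyl group. C3 bears the amino group. C6 also holds a double bond to a terminal methylene carbon, which takes no part in the ring. The formyl group moves from one end of this chain to the other: C6-C5 breaks and C5-C8 forms. The bonds in between adjust as drawn. C3-C8 drops to a single bond, and C3-C6 rises to a double bond. C6 then holds two double bonds, one on each side, and C8 becomes a saturated carbon carrying the methyl group, the formyl group and one hydrogen.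

The saddle point and the minima on both sides of it were optimised at B3LYP-D3(BJ)/def2-SVP; each other level enters as a single point on those structures. Two things are open. How high is the climb to the four-membered ring? What does the product cost relative to the reactant?

A word on the convention for the energies: barriers are counted from the minimum at the reactant end of the path; unless something else is named they are given in electronic energy, in the gas phase, at B3LYP-D3(BJ)/def2-SVP. For the climb, the calculation gives a barrier in electronic energy above the minimum at the reactant end of the path at B3LYP-D3(BJ)/def2-SVP in the gas phase that comes to 58.6 kcal/mol. For the step as a whole it gives an 18.5 kcal/mol reaction energy in electronic energy between the minima at the two ends of the path at B3LYP-D3(BJ)/def2-SVP in the gas phase.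

Next comes the same functional and basis set with the dispersion term left out. There the calculation gives a barrier in electronic energy above the minimum at the reactant end of the path at B3LYP/def2-SVP//B3LYP-D3(BJ)/def2-SVP in the gas phase that comes to 58.6 kcal/mol. As for the shift, in electronic energy in the gas phase, the change from B3LYP-D3(BJ)/def2-SVP to B3LYP/def2-SVP//B3LYP-D3(BJ)/def2-SVP moves the barrier, counted from the minimum at the reactant end of the path, by 0.0 kcal/mol, which counts as about the same. The step as a whole comes out with an 18.2 kcal/mol reaction energy in electronic energy between the minima at the two ends of the path at B3LYP/def2-SVP//B3LYP-D3(BJ)/def2-SVP in the gas phase.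

The third level differs in both functional and basis set. Here the calculation gives a barrier in electronic energy above the minimum at the reactant end of the path at M06-2X/def2-TZVP//B3LYP-D3(BJ)/def2-SVP in the gas phase that comes to 56.5 kcal/mol, and for the step as a whole a 16.1 kcal/mol reaction energy in electronic energy between the minima at the two ends of the path at M06-2X/def2-TZVP//B3LYP-D3(BJ)/def2-SVP in the gas phase. As for the shift against the level of the geometries, in electronic energy in the gas phase, the change from B3LYP-D3(BJ)/def2-SVP to M06-2X/def2-TZVP//B3LYP-D3(BJ)/def2-SVP lowers the barrier, counted from the minimum at the reactant end of the path, by 2.1 kcal/mol.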